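First look at the drawing: `[cH:2]1ccc([c:6](Nc2oc3c(n2)cc(Oc2ccnc(c2)C(=O)NC)cc3)[cH:7]1)CC.[CH3:8]>>C1(=CC=[CH:2][C@H:7]([C:6]1Nc1oc2c(n1)cc(cc2)Oc1ccnc(C(NC)=O)c1)[CH3:8])CC`.

The forecaster reasoned that the methyl radical would bond to C7 and turn that carbon tetrahedral. It reasoned that the unpaired electron would spread over the remaining ring and sit heavily on C6. The forecaster expected the new carbon-carbon bond to more than repay what the ring gives up. It reasoned from a plain benzene ring and asked what the substituents should do to that barrier.

The bridging amino nitrogen on C6 should matter most. The forecaster argued that its lone pair would steady the spin on C6. It expected the benzoxazole ring to draw on that lone pair and reduce the help without removing it. The ethyl group was expected to do almost nothing because it sits meta to C7. The amino group should hinder the incoming methyl only mildly. The forecaster reasoned that dispersion attraction to the large substrate would ease the climb a little further. It concluded that the barrier should come out slightly below the plain benzene value. It pictured an early transition state with a long forming bond C7-C8 because the step should give off energy.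

Now for the numbers behind that reasoning. In kind, the step is an addition of a small carbon radical to a carbon of a six-membered aromatic ring. OrbMol v2 (a neural network potential) provided both geometries and energies. Counting starts at the separated molecules, in gas-phase electronic energy.

What does the methyl radical have to pay to bond at C7? The computation shows a barrier of 7.6 kcal/mol. The blind forecast of 6.5 kcal/mol for the barrier proved 1.1 kcal/mol too low. The path was traced from one starting conformer.

The whole step carries a reaction energy of -17.1 kcal/mol, between the separate, relaxed molecules of the two sides.

Next, the ring around the attacked carbon, where two bonds meet at C7. The substrate ring has C7-C6 of length 1.39 Å at the path's reactant end and C2-C7 measuring 1.39 Å at the path's start. Next comes C7-C6 measuring 1.42 Å at the saddle, beside C2-C7 at 1.41 Å at the saddle point. Then comes C7-C6 measuring 1.50 Å at the product end, beside C2-C7 of length 1.50 Å at the end of the path.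

That leaves the new bond itself, which joins C7 to the methyl carbon C8. The computation returns a C7-C8 separation of 1.54 Å at the path's end, against C7-C8 measuring 2.18 Å in the transition state. The forecast of 2.28 Å for C7-C8 ended up 0.10 Å too long. The potential was built to copy ωB97M-V/def2-TZVPD. A shift fitted to DFT on like steps raised the energy of the separated reactants by four tenths of a kcal/mol.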